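The groups on and beside the reacting atoms can be read from the reaction as drawn, `O=c1o[cH:4][cH:9][cH:1][cH:5]1.COC(=O)[C:7](NC(C)=O)=[CH2:2]>>COC(=O)[C@@:7]1(NC(C)=O)[C@@H:5]2C(=O)O[C@@H:4]([CH:9]=[CH:1]2)[CH2:2]1`. The step drawn here, read from left to right, is a Diels-Alder reaction of a 2-pyrone with an alkene.

The pyrone, `O=c1[cH:5][cH:1][cH:9][cH:4]o1`, is a six-membered ring of five carbons and one oxygen, with a carbonyl group on the carbon that stands between that oxygen and C5. Four ring carbons take part, in the sequence C5, C1, C9, C4, and each carries one hydrogen. The two ends of this sequence differ: C4 is bonded directly to the ring oxygen, whereas C5 is bonded to the carbonyl carbon. The inner pair, C1 and C9, bear hydrogen alone.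

The alkene, `[CH2:2]=[C:7](NC(C)=O)C(=O)OC`, has its double bond between C7 and C2. C2 is a methylene end with two hydrogens and no other group. C7 carries no hydrogen: it bears a methyl ester group, joined through the ester's carbonyl carbon, and an acetamido group, joined through nitrogen. Both substituents of the alkene thus stand on one carbon.

The product, `COC(=O)[C@:7]1(NC(C)=O)[CH2:2][C@@H:4]2[CH:9]=[CH:1][C@H:5]1C(=O)O2`, records how the ends pair. C5-C7 is a new bond, which joins the substituted alkene carbon to the pyrone carbon beside the carbonyl group. C4-C2 is a new bond, which joins the methylene end to the pyrone carbon that bears the ring oxygen. C7-C2 drops to a single bond. C5-C1 drops to a single bond, as does C9-C4, and C1-C9 rises to a double bond. A new carbocycle runs through C5, C1, C9, C4, C2 and C7. The carbonyl carbon and the ring oxygen remain as a bridge between C5 and C4. C7 keeps its ester and acetamido groups and is now bonded as well to C5 and C2. C5 bears the carbonyl carbon, and C4 the ring oxygen, as they did in the pyrone. The product is drawn with a defined configuration at C7, C5 and C4. The structures fix which atoms pair; how far C5-C7 and C4-C2 have come at the saddle point is a matter for the calculation.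

At B3LYP-D3(BJ)/def2-SVP in the gas phase: electronic energies, counted from the complex of the two partners; a bond's progress is the share made of its change in Wiberg bond order between the path's two ends. This step's barrier is 20.9 kcal/mol and its reaction energy -2.4 kcal/mol. The saddle point has C5-C7 at 2.88 Å (bond order 0.14) and C4-C2 at 1.88 Å (bond order 0.57). The 34 steps of its class, computed alike, have a median of 40% for how far the two forming bonds have come at the saddle point, and eight of ten lie between 37% and 42%; here it is 37% on the mean: this step lies at the lower edge of that span, within a point of its end. These steps split at their median reaction energy, -13.6 kcal/mol: the more downhill half has its saddle points at a median of 40%, the other half at 42%: in this class the bonds have come less far at the saddle points of the more downhill steps; this step is of the less downhill half. Three classes computed alike, in the order of their median reaction energies, each with that median and with the median of how far the bonds have come at its saddle points: 3,898 steps of the kind a Diels-Alder reaction: -35.0 kcal/mol, 35%; this step's own class, 34 steps: -13.6 kcal/mol, 40%; 73 steps of the kind a 1,5-electrocyclisation of a vinyldiazo compound to a 3H-pyrazole: -2.4 kcal/mol, 41%. A next step of this step's class has 3 points to allow for around the class's median: eight of ten or more of its steps keep within that; less far the more downhill that next step is. With the geometries unchanged, a better level, ωB97M-V/def2-TZVP, gives this step a barrier of 26.4 kcal/mol and a reaction energy of -11.2 kcal/mol. At ωB97M-V/def2-TZVP the median reaction energy for this step's class would be about -21 kcal/mol in place of -13.6 kcal/mol. At ωB97M-V/def2-TZVP the median reaction energy for the 1,5-electrocyclisation of a vinyldiazo compound to a 3H-pyrazole would be about -9 kcal/mol in place of -2.4 kcal/mol.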